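What can be read off the drawings before any energy is known? In `C[CH:7]=[N+:8]=[N-:9]` the carbon C7 bears a methyl group and one hydrogen, and it is joined through N8 to the terminal nitrogen N9. In `C[C:2]([N+](=O)[O-])=[CH2:1]` the carbon C2 bears a methyl group and a nitro group, while C1 is a plain methylene end. In the product `C[C@@H:7]1[N:8]=[N:9][C@@:2](C)([N+](=O)[O-])[CH2:1]1` C7-C1 forms and N9-C2 forms, so a ring closes, and C1-C2 and C7-N8 each drop to a single bond. At the saddle point the reacting atoms form a ring of five atoms.

How high, and how far down? The forecaster reasoned that two new sigma bonds replace two weaker pi bonds. It expected the step to be downhill, with some loss of delocalisation in both partners set against that. The forecaster argued that the nitro group would pull electron density out of the alkene. It thought the filled orbital of the diazo partner should have its largest weight at C7, so the drawn connectivity should be the electronically preferred one and the climb should be low.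

Before a number can mean anything its convention has to be fixed: unless something else is named, an energy here is an electronic energy at ωB97M-V/def2-TZVP on geometries from B3LYP-D3(BJ)/def2-SVP in the gas phase, and a barrier is counted from the separated molecules. With that settled, the calculation finds a 6.7 kcal/mol barrier in electronic energy above the separated molecules at ωB97M-V/def2-TZVP//B3LYP-D3(BJ)/def2-SVP in the gas phase. The blind forecast of 11.0 kcal/mol for the barrier in electronic energy above the separated molecules at ωB97M-V/def2-TZVP//B3LYP-D3(BJ)/def2-SVP in the gas phase was 4.3 kcal/mol too high. Across the whole step the computed balance is a reaction energy of -42.0 kcal/mol in electronic energy between the separate, relaxed molecules of the two sides at ωB97M-V/def2-TZVP//B3LYP-D3(BJ)/def2-SVP in the gas phase. On that balance, the blind forecast of -36.0 kcal/mol for the reaction energy in electronic energy between the separate, relaxed molecules of the two sides at ωB97M-V/def2-TZVP//B3LYP-D3(BJ)/def2-SVP in the gas phase was 6.0 kcal/mol too high.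

Is the bare electronic energy the only kind worth quoting? Zero-point energy is the vibrational energy that a molecule keeps even in its lowest vibrational state. Going from electronic energy to electronic energy with zero-point energy at B3LYP-D3(BJ)/def2-SVP in the gas phase raises the barrier, counted from the separated molecules, by 1.7 kcal/mol. What does enthalpy do? Going from electronic energy to enthalpy at B3LYP-D3(BJ)/def2-SVP in the gas phase moves the barrier, counted from the separated molecules, by 0.9 kcal/mol, which counts as about the same. Next in line is the free energy: going from electronic energy to free energy (harmonic, 1 atm) at B3LYP-D3(BJ)/def2-SVP in the gas phase raises the barrier, counted from the separated molecules, by 14.6 kcal/mol. Does the treatment of the low modes matter? Going from electronic energy to free energy (low modes after Grimme, 1 atm) at B3LYP-D3(BJ)/def2-SVP in the gas phase raises the barrier, counted from the separated molecules, by 14.7 kcal/mol. With the other standard state as well, the same saddle point carries a 19.5 kcal/mol barrier in free energy (low modes after Grimme, 1 M) above the separated molecules at ωB97M-V/def2-TZVP//B3LYP-D3(BJ)/def2-SVP in the gas phase.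

One question remains: from where is the count taken? The two partners can form a complex on the way, and from that zero the optimised structures yield an 11.2 kcal/mol barrier in electronic energy above the complex of the two partners at ωB97M-V/def2-TZVP//B3LYP-D3(BJ)/def2-SVP in the gas phase.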